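Let us start with what the forecaster could see, and what not. It could see the two structures, `C=C1[CH:4]=[CH:2][NH:5]C1(C)N` going to `C=C1[C@@H]2[CH-][N@@H+]2[C@@]1(C)N`, and the list of bonds that change. It could see no energy, no length and no charge from any calculation.

On the board the step looks like this. The reactant is a five-membered ring in which N5 is bonded to C2, and C2 is doubly bonded to C4. In the product N5-C4 forms, so N5, C2 and C4 make a ring of three atoms fused onto a ring of four. Nothing leaves the molecule. As drawn, N5 ends with a formal positive charge and C2 with a formal negative one. The methyl group, the amino group and the exocyclic methylene group keep their places.

Now the reasoning from the structures alone. The forecaster reasoned that the lone pair on the nitrogen is already shared with the neighbouring double bond. It thought that C4 would therefore be a reluctant partner for the nitrogen. The forecaster argued that the separated charges of the product could find no relief, since nothing departs and no medium surrounds the molecule. It reasoned that the carbanion would get no help from the methylene group, because the saturated C4 would sit between them. From all this the forecaster expected a steeply uphill closure with a barrier beyond ordinary activation energies. It inferred that the transition state should look like the product, with the new bond expected to be only somewhat stretched beyond its final length.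

Then we turn to the calculation, geometry before energy. At the saddle point it gives an N5-C4 distance of 1.74 Å at the transition state, and the path ends with an N5-C4 distance of 1.49 Å at the product end of the path. A word on bookkeeping: charges are IAO charges and bond orders are Wiberg bond orders in the IAO basis, at B3LYP-D3(BJ)/def2-SVP. By that count the calculation finds that N5-C4 has made 71% of its change in bond order at the transition state. As for the course of events, along the path the bonds change in one stage.

How high is the climb? For the energies, the level is ωB97M-V/def2-TZVP//B3LYP-D3(BJ)/def2-SVP in the gas phase and the energies are given in electronic energy, unless something else is named; a barrier is counted from the minimum at the reactant end of the path. The calculation gives a 94.9 kcal/mol barrier in electronic energy above the minimum at the reactant end of the path at ωB97M-V/def2-TZVP//B3LYP-D3(BJ)/def2-SVP in the gas phase. For the whole step it gives a reaction energy of 86.6 kcal/mol in electronic energy between the minima at the two ends of the path at ωB97M-V/def2-TZVP//B3LYP-D3(BJ)/def2-SVP in the gas phase.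

Now we go through the items one at a time. On the length of the new bond: the blind forecast of 1.85 Å for N5-C4 at the transition state came out 0.11 Å too long, which counts as a hit. On the position of the saddle point: the blind forecast that the transition state would be late holds: this is a late transition state. On the height of the climb: the blind forecast of 58.0 kcal/mol for the barrier in electronic energy above the minimum at the reactant end of the path at ωB97M-V/def2-TZVP//B3LYP-D3(BJ)/def2-SVP in the gas phase came out 36.9 kcal/mol too low.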